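`C[N-:4][N+:1]#[C:9]C(F)(F)F.C[CH:8]=[CH2:2]`

On seeing the two structures the forecaster reasoned that the trifluoromethyl group would draw electron density away from C9. It expected C9 to be the electrophilic end of the dipole.

The step drawn here, read from left to right, is a 1,3-dipolar cycloaddition of a nitrile imine to an alkene. Partner A is `C[N-:4][N+:1]#[C:9]C(F)(F)F`, which bears N1, N4 and C9, and partner B is `[CH2:2]=[CH:8]C`, which bears C2 and C8.

Reading the drawing is the first job for any chemist planning this step. Partner A is a chain of three atoms, C9, N1 and N4, with the trifluoromethyl group on C9 and a methyl group on N4. Partner B has a methylene end at C2, and C8 bears its methyl group. The new bonds are C9-C2 and N4-C8, and with them a ring of five atoms closes in the product: N4, N1, C9, C2 and C8. C2-C8 drops to a single bond in that ring, and C9 and N1 are joined there by a double bond. N4 and C8 are bonded in the ring, so the two methyl groups stand on neighbouring ring atoms.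

The forecaster reasoned that C9 would seek the terminal alkene carbon C2. It expected the methyl group on C8 to push density toward C2 and to make C8 the harder carbon to reach. The forecaster thought that the two ends of the dipole would be unevenly matched, and it expected the two new bonds to form unevenly. The forecaster guessed a length for each of C9-C2 and N4-C8 at the transition state. The forecaster judged this kind of dipole to be high in energy and reactive. The forecaster argued that an electron-poor carbon end should pair well with a mildly electron-rich alkene, and it judged that this should keep the barrier down. The forecaster reasoned that making two new single bonds from pi bonds would release a large amount of energy, and it concluded that the transition state should be early.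

Now the calculation. What I want from it before anything else is two energies: what the ring is worth, and what it costs to get there. Barriers are counted from the separated molecules; unless something else is named they are given in enthalpy, in the gas phase, at ωB97X-D/def2-TZVP//B3LYP-D3(BJ)/def2-SVP. The calculation gives the step a -69.8 kcal/mol reaction energy in enthalpy between the separate, relaxed molecules of the two sides at ωB97X-D/def2-TZVP//B3LYP-D3(BJ)/def2-SVP in the gas phase. Getting there takes a barrier in enthalpy above the separated molecules at ωB97X-D/def2-TZVP//B3LYP-D3(BJ)/def2-SVP in the gas phase that comes to 7.9 kcal/mol. The blind forecast of 10.0 kcal/mol for the barrier in enthalpy above the separated molecules at ωB97X-D/def2-TZVP//B3LYP-D3(BJ)/def2-SVP in the gas phase was 2.1 kcal/mol too high.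

What does that climb pay for? Reaching the transition state means bending both molecules away from their relaxed shapes, and that bending has a price. On the price, the electronic distortion energy of partner B at B3LYP-D3(BJ)/def2-SVP in the gas phase, 2.5 kcal/mol, is smaller than that of partner A, 10.6 kcal/mol. The contact between the two brings an electronic interaction energy of -11.5 kcal/mol between the two distorted partners at the transition state at B3LYP-D3(BJ)/def2-SVP in the gas phase.

I like to look at the orbitals of each molecule on its own, and then at the pair. Partner A has the HOMO of partner A at -7.0 eV at B3LYP-D3(BJ)/def2-SVP and the LUMO of partner A at -1.4 eV at B3LYP-D3(BJ)/def2-SVP. Partner B has the HOMO of partner B at -7.0 eV at B3LYP-D3(BJ)/def2-SVP and the LUMO of partner B at 0.4 eV at B3LYP-D3(BJ)/def2-SVP. For the pairing of the two, the gap from the HOMO of partner A to the LUMO of partner B at B3LYP-D3(BJ)/def2-SVP, 7.5 eV, is larger than the gap from the HOMO of partner B to the LUMO of partner A at B3LYP-D3(BJ)/def2-SVP, 5.6 eV.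

Next comes the geometry, which is the part a chemist can picture from the drawing. Two lengths frame the new carbon-carbon bond: C9-C2 measuring 1.51 Å at the product end of the path, and C9-C2 measuring 2.27 Å at the transition state. The forecast of 2.20 Å for C9-C2 was 0.07 Å too short, which counts as a hit. For the new nitrogen-carbon bond the optimised structures have N4-C8 measuring 1.48 Å at the product end of the path, and N4-C8 measuring 2.60 Å at the transition state. The forecast of 2.50 Å for N4-C8 was 0.10 Å too short, which counts as a hit.

After the atoms come the electrons. The bond orders are of Wiberg's kind, in the IAO basis and the charges are IAO charges, at B3LYP-D3(BJ)/def2-SVP. On the charge that has moved between the two molecules, partner B has given up 0.06 e of charge at the transition state, and partner A has taken up 0.06 e of charge at the transition state. The two forming bonds show a C9-C2 bond order of 0.25 at the transition state and an N4-C8 bond order of 0.16. The three bonds that the two molecules bring with them carry a C9-N1 bond order of 1.96, a C2-C8 bond order of 1.71 and an N4-N1 bond order of 1.55. Set on a scale from reactants to product, C9-C2 stands at 25% of its change in bond order, and N4-C8 stands at 16% of its change in bond order. On average the two forming bonds stand at 21% of their change in bond order. Along the path the bonds change in one stage. As for the position of the transition state along the path, the blind forecast that the transition state would be early holds: the transition state is early.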